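The two partners are `C[CH:7]=[O:2]` and `[CH3:1][CH2:3][NH:6]O`. In the first, the carbonyl carbon C7 carries a methyl group and a hydrogen and is doubly bonded to O2. In the second, the nitrogen N6 carries a hydroxyl group, a hydrogen and an ethyl group; C3 is the methylene carbon attached to nitrogen, and C1 is the terminal methyl carbon that bears H1. The products are `[CH2:1]=[CH2:3]` and `C[CH:7]([OH:2])[NH:6]O`. Two bonds form, N6-C7 and H1-O2. Two bonds break, C1-H1 and C3-N6. C7-O2 drops to a single bond, and C3-C1 rises to a double bond. The reacting atoms N6, C7, O2, H1, C1 and C3 close a ring of six atoms at the transition state.

From the structures alone, the forecaster reasoned that a carbon-hydrogen bond and a carbon-nitrogen single bond must both be given up for a return that would scarcely repay the lost carbonyl pi bond, so it expected a high barrier. The forecaster judged the nitrogen a good nucleophile and the carbonyl carbon a good acceptor, and it reasoned that their bond should begin to form at the outset. The oxygen would then take on negative character and should pull H1 away from C1. The forecaster thought the loss of the ethyl group from nitrogen the reluctant part, which should give way only once the growing pi bond of the alkene could pay for it. It therefore expected C1-H1 to change before C3-N6. The transition state was expected to be late, with the hydrogen transferred to a large extent and the nitrogen already bound to carbon. The forecaster pictured a path in two stages, an addition stage that would be succeeded by a separate stage expelling the alkene.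

Two conventions are needed to follow the computed path. On energies, unless something else is named, an energy here is an electronic energy at B3LYP-D3(BJ)/def2-SVP in the gas phase, and a barrier is counted from the complex of the two partners. On the bonds, by bond order is meant the Wiberg bond order in the IAO basis, by charge the IAO charge.

What to look at near the reactant end is the contact between nitrogen and the carbonyl carbon, set against the bonds of the ethyl group: 25% into the stretch of the path in which the bonds change, the electronic energy at B3LYP-D3(BJ)/def2-SVP in the gas phase stands at 9.6 kcal/mol above the complex of the two partners; N6-C7 is 1.95 Å long (bond order 0.40), H1-O2 is 2.02 Å long (0.03), C1-H1 is 1.10 Å long (0.92), C3-N6 is 1.48 Å long (0.98). As for the sequence in the calculation, along the path C1-H1 lags behind N6-C7, and along the path C3-N6 lags behind N6-C7. The hydrogen has its own pair of bonds, one to carbon and one to oxygen: along the path C1-H1 and H1-O2 change together.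

The next place to inspect is the top of the profile, where the position of H1 between C1 and O2 and the length of the bond from nitrogen to the ethyl group are the things to read: 69% into the stretch of the path in which the bonds change, the electronic energy at B3LYP-D3(BJ)/def2-SVP in the gas phase stands at 47.4 kcal/mol above the complex of the two partners; N6-C7 is 1.53 Å long (bond order 0.87), H1-O2 is 1.12 Å long (0.54), C1-H1 is 1.57 Å long (0.33), C3-N6 is 1.80 Å long (0.58). This point is the saddle point itself: the transition state comes at 69% of the stretch of the path in which the bonds change. The optimised path has a barrier of 47.4 kcal/mol in electronic energy above the complex of the two partners at B3LYP-D3(BJ)/def2-SVP in the gas phase. A single-point energy on the same geometries yields a barrier of 49.1 kcal/mol in electronic energy above the complex of the two partners at ωB97M-V/def2-TZVP//B3LYP-D3(BJ)/def2-SVP in the gas phase.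

On the height of the climb, the blind forecast of 52.0 kcal/mol for the barrier in electronic energy above the complex of the two partners at B3LYP-D3(BJ)/def2-SVP in the gas phase came out 4.6 kcal/mol too high. The blind forecast that the transition state would be late holds: judged by how far the bond changes have come, the transition state is late. Concerning the two bonds that break, the forecast that C1-H1 would change before C3-N6 along the path has the numbers leaning in its favour: they put C1-H1 ahead at the transition state, though not by enough on every measure for a firm call. For the shape of the profile as a whole: the forecast that the path would run in two stages does not hold: the path has a single stage.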